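At the reactant end of the path the molecule is a closed five-membered ring, `CC(=O)[C:6]1=[C:7](C)[N:9](C)[C:2](=[O:5])[C:4]1=[O:8]`, with C2, C4, C6, C7 and N9 as its ring atoms. I read it the way I would read any substrate, starting at the nitrogen. N9 carries a methyl group and is bonded to C2, a carbonyl carbon with O5 on it. C2 is bonded to C4, a second carbonyl carbon with O8 on it, so two carbonyl groups sit next to each other in the ring. C4 is bonded to C6, which carries an acetyl group. C6 is double-bonded to C7, which carries a methyl group and closes the ring back to N9.

The whole reaction is `CC(=O)[C:6]1=[C:7](C)[N:9](C)[C:2](=[O:5])[C:4]1=[O:8]>>CC(=O)[C:6](/[C:7](C)=[N:9]/C)=[C:4]=[O:8].[C-:2]#[O+:5]`. Two bonds break, N9-C2 and C2-C4, and both belong to C2. C2 and O5 leave the ring as carbon monoxide, with C2-O5 rising to a triple bond, and an open chain stays behind. N9-C7 rises to a double bond: that is the imine of the product. The ketene of the product comes from two other changes: C4-C6 rises to a double bond and C6-C7 drops to a single bond. The acetyl group stays on C6 throughout.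

For anyone planning to lose carbon monoxide from this ring, three things are open. How high is the barrier? Where on the path does the transition state lie? And do N9-C2 and C2-C4 change together or one after the other?

Two conventions hold from here on. Barriers are counted from the minimum at the reactant end of the path; unless something else is named they are given in electronic energy, in the gas phase, at B3LYP-D3(BJ)/def2-SVP. In the same way, the charges are IAO charges and the bond orders are of Wiberg's kind, in the IAO basis.

The place to watch on the path is C2 and the two ring bonds that hold it: 49% into the stretch of the path in which the bonds change, the electronic energy at B3LYP-D3(BJ)/def2-SVP in the gas phase stands at 49.0 kcal/mol above the minimum at the reactant end of the path; N9-C2 is 1.99 Å long (bond order 0.41), C2-C4 is 2.19 Å long (0.33).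

Next comes the top of the pass. The transition state lies at 62% of the stretch of the path in which the bonds change. Judged by how far the bond changes have come, the transition state is late. The climb to this transition state comes out as a 50.3 kcal/mol barrier in electronic energy above the minimum at the reactant end of the path at B3LYP-D3(BJ)/def2-SVP in the gas phase. Recomputing the energy on the same geometry gives a 46.1 kcal/mol barrier in electronic energy above the minimum at the reactant end of the path at ωB97M-V/def2-TZVP//B3LYP-D3(BJ)/def2-SVP in the gas phase.

Now look at the far end of the stretch, where the carbon monoxide unit is leaving the chain, and at what still ties C2 to the rest of the molecule: 99% into the stretch of the path in which the bonds change, the electronic energy at B3LYP-D3(BJ)/def2-SVP in the gas phase stands at 46.6 kcal/mol above the minimum at the reactant end of the path; N9-C2 is 2.51 Å long (bond order 0.11), C2-C4 is 2.81 Å long (0.03).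

That leaves the question of sequence, and for it the two breaking bonds go side by side over the whole stretch. N9-C2 is half changed at 39% of the stretch of the path in which the bonds change, and C2-C4 is half changed at 41% of that stretch. The path has a single stage.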